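`C/[CH:6]=[N+:9](/C)[O-:8].NC(=O)[CH:4]=[CH2:3]>>C[C@@H:6]1[N:9](C)[O:8][CH2:3][C@@H:4]1C(N)=O`

`CC/[CH:6]=[N+:9](/C)[O-:8].NC(=O)[CH:4]=[CH2:3]>>CC[C@H:6]1[N:9](C)[O:8][CH2:3][C@H:4]1C(N)=O`

One class holds both reactions shown: taken from left to right as drawn, either one is a 1,3-dipolar cycloaddition of a nitrone to an alkene.

One change separates the two structures: the group on C6 is methyl in the methyl member and ethyl in the ethyl member. Everything from here on the drawing applies to both members. Left-hand side: two molecules. One is the nitrone, with C6 double-bonded to N9, O8 attached to N9, and a methyl group on N9; N9 carries a formal plus charge and O8 a formal minus charge. The other is the alkene, with a carbamoyl group on C4 and C3 as its methylene end. Right-hand side: one molecule, a ring of five atoms running C6, N9, O8, C3, C4 and back to C6, with no formal charges. C6-C4 is a new bond, and O8-C3 is a new bond. C6-N9 drops to a single bond. C4-C3 drops to a single bond. Now the changed group. On the left-hand side it sits directly on C6, the nitrone carbon. On the right-hand side it is a substituent on the ring, still directly on C6, which is where the new bond to C4 ends. On each side, then, the group stands on an atom whose bonds change.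

What is compared throughout is the electronic reaction energy in the gas phase; at neither level is a structure relaxed again: reactants and products stand as optimised at B3LYP-D3(BJ)/def2-SVP; which member has the lower, that is the more negative, reaction energy is said only for differences above 1.0 kcal/mol; a reaction energy is, for both members, the difference between the separate, relaxed molecules of the two sides, left-hand side subtracted from right-hand side.

The methyl member's reaction energy at B3LYP/def2-SVP amounts to -21.7 kcal/mol, the ethyl member's to -22.1 kcal/mol, 0.4 kcal/mol from each other: no lower member is named.

At B3LYP-D3(BJ)/def2-SVP the methyl member shows a reaction energy of -29.7 kcal/mol, the ethyl member one of -30.8 kcal/mol; the two differ by 1.1 kcal/mol, with the ethyl member the lower.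

The difference, the ethyl member's reaction energy less the methyl member's, is what a formal exchange would cost or give: the ethyl member's reaction forwards together with the methyl member's backwards.

The step from B3LYP/def2-SVP to B3LYP-D3(BJ)/def2-SVP changes the reaction energy of the methyl member by -8.0 kcal/mol and that of the ethyl member by -8.7 kcal/mol; the difference between the two changes by 0.7 kcal/mol, from -0.4 kcal/mol to -1.1 kcal/mol.

For 286 counted pairs from 353 reactions of the class, 0.7 kcal/mol is the median size of a difference's change, 6.9 kcal/mol that of a reaction energy's shift; in eight pairs out of ten the change is 1.4 kcal/mol or less; a lower member can be named at B3LYP/def2-SVP in 188 pairs: at B3LYP-D3(BJ)/def2-SVP the same member is lower in 165, the other in 2, and the call is too close in 21; the pairs counted for the class include this pair.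

For a pair of the class that was not counted, the difference at B3LYP/def2-SVP serves as the estimate at B3LYP-D3(BJ)/def2-SVP, to within 1.4 kcal/mol eight times out of ten; the lower member stays the lower in 165 of 188 pairs that can be ranked; one reaction energy alone shifts by 6.9 kcal/mol in the median, at least double the 0.7 kcal/mol of a difference; the counts compare one setting with the other and give no verdict on either level.

In this pair the difference changes by 0.7 kcal/mol, within the rule's 1.4 kcal/mol; and a ranking is possible at B3LYP-D3(BJ)/def2-SVP (the ethyl member lower) but not at B3LYP/def2-SVP.

How often such an estimate holds was counted on some computed cases of the class; for further cases it may hold less often.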